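`C=[NH:3].[H]/[N:1]=[N:4]\O`

I start where the forecaster started. The forecaster pictured one four-membered ring of reacting atoms, with the lone pair on N3 reaching for N1 while N4 would pull H3 across. The forecaster reasoned that lone pair and pi bond lie in orthogonal planes, so the ring should come cheaper than a true four-electron cycloaddition. It reasoned that the small ring and the bent route of the migrating hydrogen would still cost energy. The forecaster judged the imine nitrogen a weak nucleophile, and it thought the diazene nitrogen a weak electrophile. The hydroxyl group on N4 was expected to help N4 take up the proton. From this the forecaster inferred its barrier, counted from a weakly bound complex. For the geometry, the forecaster assumed that proton transfer and the new sigma bond would advance side by side. N3-H3 should then be stretched but not yet gone, and N3-N1 should lie between a loose contact and a single bond. The forecaster concluded that the saddle point would sit centrally on the path.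

Now I go through it myself, one thing at a time. I fix the names: partner A is `C=[NH:3]`, which bears H3 and N3, and partner B is `[H]/[N:1]=[N:4]\O`, which bears N1 and N4. The whole step is `C=[NH:3].[H]/[N:1]=[N:4]\O>>C=[N:3][NH:1][NH:4]O`. I read the drawn structures. N3-N1 forms. H3-N4 forms. N3-H3 breaks. N4-N1 drops to a single bond. The product is `C=NNNO`.

I take the geometry of the saddle point next. I look at the new nitrogen-nitrogen contact, and the optimised structure has N3-N1 measuring 1.48 Å at the transition state. On this distance, the forecast of 1.75 Å for N3-N1 came out 0.27 Å too long. For reference, I note N3-N1 measuring 1.36 Å at the product end of the path.

Then the hydrogen. It begins with N3-H3 measuring 1.03 Å at the reactant end of the path. At the top of the path I find N3-H3 measuring 1.20 Å at the transition state. The forecast of 1.30 Å for N3-H3 came out 0.10 Å too long, which counts as a hit. On the receiving side the calculation finds H3-N4 measuring 1.51 Å.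

How far has each bond come? I need a convention: charges are IAO charges and bond orders are Wiberg bond orders in the IAO basis, at B3LYP-D3(BJ)/def2-SVP. For the heavy-atom bond, N3-N1 has covered 84% of the way to its product bond order at the transition state. For the bond that gives up the hydrogen, N3-H3 has covered 37% of the way to its product bond order. For the bond that receives it, H3-N4 has covered 36% of the way to its product bond order. So the forecaster's guess that proton transfer and the new sigma bond would advance side by side does not hold: N3-N1 runs ahead. I commit to the sequence as computed: along the path N3-N1 changes before N3-H3, and along the path N3-N1 changes before H3-N4. I also note that the path has a single stage. Then the average: on average the three forming and breaking bonds stand at 52% of their change in bond order at the transition state. As to where the saddle point sits, the blind forecast that the transition state would be central holds: the transition state is central.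

Now the energies. I set the convention: unless something else is named, an energy here is an electronic energy at ωB97M-V/def2-TZVP on geometries from B3LYP-D3(BJ)/def2-SVP in the gas phase, and a barrier is counted from the complex of the two partners. What does it cost to bend each partner? I find 41.1 kcal/mol of electronic energy to distort partner A into its transition-state shape at B3LYP-D3(BJ)/def2-SVP in the gas phase. The other side needs 33.3 kcal/mol of electronic energy to distort partner B into its transition-state shape at B3LYP-D3(BJ)/def2-SVP in the gas phase. Against this stands an electronic interaction energy of -11.8 kcal/mol between the two distorted partners at the transition state at B3LYP-D3(BJ)/def2-SVP in the gas phase. Across the whole step the computation yields a 15.1 kcal/mol reaction energy in electronic energy between the minima at the two ends of the path at ωB97M-V/def2-TZVP//B3LYP-D3(BJ)/def2-SVP in the gas phase.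

How high is the climb itself? I check another functional and get a barrier in electronic energy above the complex of the two partners at M06-2X/def2-TZVP//B3LYP-D3(BJ)/def2-SVP in the gas phase that comes to 74.3 kcal/mol. The one I settle on is a barrier in electronic energy above the complex of the two partners at ωB97M-V/def2-TZVP//B3LYP-D3(BJ)/def2-SVP in the gas phase that comes to 76.0 kcal/mol. Regarding that height, the blind forecast of 35.0 kcal/mol for the barrier in electronic energy above the complex of the two partners at ωB97M-V/def2-TZVP//B3LYP-D3(BJ)/def2-SVP in the gas phase came out 41.0 kcal/mol too low.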